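A forecaster saw the structures and the bonds that change, and it saw no number of the calculation. The step on the page is `c1(CC2CC2)nnc2n1ccc([c:3]2[Cl:5])OCc1cccc(-c2ccccc2)c1.n1[n-:1]ccc1>>[Cl-:5].C1C(C1)Cc1nnc2[c:3](-[n:1]3cccn3)c(ccn12)OCc1cccc(-c2ccccc2)c1`. The substrate is a fused bicycle in which C3 bears the chlorine. One neighbour of C3 carries an ether oxygen, and on the other side lies the fusion to the triazole ring, which bears a cyclopropylmethyl group. The pyrazolide is a five-membered ring with two adjacent nitrogens and a negative charge. C3-N1 forms and Cl5-C3 breaks. The step is an attack of an anionic nucleophile at a halogen-bearing aromatic carbon.

The forecaster reasoned that the triazole ring could take up charge and would open C3 moderately to attack. It thought the neighbouring alkoxy group would donate electrons into the ring and repel the incoming anion. The forecaster judged pyrazolide to be only a moderately strong nucleophile. The forecaster reasoned that the attraction between the partners should be of no help to the barrier, and that their contacts should be partly given up. The forecaster inferred a figure for the barrier from these points. The forecaster pictured the top of the barrier at or just after the addition phase, with chloride loss to come. It expected C3-N1 to be well formed but longer than a normal single bond. It expected Cl5-C3 to be moderately stretched.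

Behind both energies and geometries stands OrbMol v2, which is a neural network potential. The zero is the partners' complex, with gas-phase electronic energy, except where stated.

How high is the climb? The computation gives a barrier that comes to 23.8 kcal/mol. The blind guess of 19.0 kcal/mol for the barrier proved 4.8 kcal/mol too low. The step as a whole comes with a -21.7 kcal/mol reaction energy from start to end of the path, the products lying together as one complex. A single starting conformer underlies the barrier.

GFN2-xTB yielded charges and Wiberg bond orders. On charge, the pyrazolide has given up charge at the transition state, and the substrate has taken up charge at the saddle point.

Now the new bond: the computed structure shows C3-N1 of length 1.87 Å in the transition state. The guess of 1.87 Å for C3-N1 proved right to the printed digit. The same structure carries a C3-N1 bond order of 0.46, set against a C3-N1 distance of 1.41 Å at the product end of the path.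

Over on the bond that breaks, the structures give Cl5-C3 of length 1.72 Å at the start of the path. The optimised geometry also holds a Cl5-C3 bond order of 0.93 at the transition state and a Cl5-C3 distance of 1.77 Å at the saddle point. The forecast of 2.12 Å for Cl5-C3 came out 0.35 Å too long. The potential was fitted to ωB97M-V/def2-TZVPD. One shift fitted to DFT on like steps lowered the energy of the saddle point by three tenths of a kcal/mol.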